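Start with what the forecaster could see, and what it could see nothing of. It had the two drawn molecules, the list of bonds that change, the method and the medium. It had no energy, no length and no bond order. You are in the same position for the moment, so look at the structures.

Partner A is `[CH:2]1=[CH:8]C[CH:6]=[CH:7]1`, which bears C2, C6, C7 and C8, and partner B is `O=C/[CH:9]=[CH:3]/Cl`, which bears C3 and C9. The whole reaction reads `C1[CH:8]=[CH:2][CH:7]=[CH:6]1.O=C/[CH:9]=[CH:3]/Cl>>O=C[C@H:9]1[C@@H:8]2C[C@@H:6]([CH:7]=[CH:2]2)[C@@H:3]1Cl`. In partner A a five-membered ring carries two double bonds joined through C2-C7, with C8 and C6 at the outer ends. In partner B the double bond C9-C3 has the aldehyde group on C9 and the chlorine on C3. What has to happen? C8-C9 forms and C6-C3 forms. The reacting atoms make a ring of six atoms at the transition state, and the path treated here is the endo one with the s-cis shape.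

How did the forecaster get from there to a barrier? The forecaster reasoned that the ring of partner A fixes its two ends in the shape needed for reaction, so the barrier should be moderate. It thought that the aldehyde group would pull down the empty orbital of partner B. It expected the chlorine on C3 and the s-cis form of the aldehyde to push the barrier up somewhat.

And the two new bonds? The forecaster argued, mistakenly, that C9 would be the better place to accept the end of partner A, since the aldehyde group is conjugated there; in fact that conjugation makes the far carbon, C3, the electrophilic end. It expected C8-C9 to be the shorter of the two contacts at the transition state and C6-C3 the longer. It thought the chlorine would hold back C6-C3 further. The forecaster judged that the reaction should release heat and that the transition state should therefore come early, with both contacts longer than in the product.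

Now to the calculation, and geometry comes before energy. Take the contact at the aldehyde-bearing carbon: the optimised saddle point has a C8-C9 distance of 2.61 Å at the transition state. The forecast of 2.15 Å for C8-C9 came out 0.46 Å too short. What about the contact at the chlorine-bearing carbon? There the same structure shows a C6-C3 distance of 2.00 Å. On this length, the forecast of 2.45 Å for C6-C3 came out 0.45 Å too long. For scale, the finished product has a C8-C9 distance of 1.58 Å at the product end of the path and a C6-C3 distance of 1.56 Å.

Which motion carries the system over the top? The saddle point has a single imaginary frequency of 487i cm-1, and of the stretching of the two forming bonds in the imaginary mode, C6-C3 makes up 89%.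

Lengths are one measure; bond orders are another. A word on terms: by bond order is meant the Wiberg bond order in the IAO basis, by charge the IAO charge, at B3LYP-D3(BJ)/def2-SVP. Computed in that way, C8-C9 stands at 22% of its change in bond order at the transition state, and C6-C3 stands at 51% of its change in bond order. You can also ask about charge moving between the molecules, and here partner A has given up 0.22 e of charge at the transition state.

How far along the path does the saddle point stand? In the calculation the two forming bonds have made 36% of their change in bond order on average at the transition state. The blind forecast that the transition state would be early holds: the transition state is early.

That leaves the energies, and they need a convention: the level is ωB97M-V/def2-TZVP//B3LYP-D3(BJ)/def2-SVP in the gas phase and the energies are given in enthalpy, unless something else is named; a barrier is counted from the separated molecules. Across the whole reaction the calculation finds a reaction energy of -26.8 kcal/mol in enthalpy between the separate, relaxed molecules of the two sides at ωB97M-V/def2-TZVP//B3LYP-D3(BJ)/def2-SVP in the gas phase. How high is the climb to the saddle point? It depends on the functional you ask, and you may see the spread for yourself: the barrier in enthalpy above the separated molecules in the gas phase, always with the saddle point and the minima on both sides as optimised at B3LYP-D3(BJ)/def2-SVP, comes to 8.2 kcal/mol at B3LYP-D3(BJ)/def2-SVP, 7.8 kcal/mol at B3LYP-D3(BJ)/6-31G(d), 11.3 kcal/mol at M06-2X/6-311+G(d,p), 5.8 kcal/mol at PBE0-D3(BJ)/def2-SVP and 14.4 kcal/mol at ωB97M-V/def2-TZVP. As to the height, the blind forecast of 15.5 kcal/mol for the barrier in enthalpy above the separated molecules at ωB97M-V/def2-TZVP//B3LYP-D3(BJ)/def2-SVP in the gas phase came out 1.1 kcal/mol too high, which counts as a hit.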